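`[H]/N=C(/C)C#[C:8][CH2:1][NH2:3]`

The reacting atoms lie along one chain: an amino nitrogen, N3, stands on a methylene carbon, C1, which is joined to C8, one end of a carbon-carbon triple bond, and the other end of that triple bond bears an imine carbon with a methyl group. The step is drawn as `[H]/N=C(/C)C#[C:8][CH2:1][NH2:3]>>[NH2+:3]=[CH-:1].[H]/N=C(/C)C#[CH:8]`. The steps of one class all share one pattern of changing bonds between the same elements; in this step a carbon-hydrogen bond forms, a carbon-carbon bond breaks, a carbon-hydrogen bond breaks and a carbon-nitrogen single bond becomes a double bond; the members are steps that start from one molecule, taken from two public data sets and computed anew. Membership goes by the changing bonds and by which of them share an atom, not by what else the molecule bears; the largest member has 10 non-hydrogen atoms. The reactant `[H]/N=C(/C)C#[C:8][CH2:1][NH2:3]` is one open-chain molecule, and the step splits it into two products at the link between C1 and C8. C1 carries N3, C8 and two hydrogens, one of them H1. C1-H1 breaks and C1-C8 breaks, and C8-H1 forms. C1-N3 rises to a double bond. At the saddle point C1, C8 and H1 form a three-membered ring, and N3 lies outside it. In `[H]/N=C(/C)C#[CH:8]` C8 bears the former H1 at the end of the triple bond. In `[CH-:1]=[NH2+:3]` C1 bears one hydrogen and a formal negative charge, and N3 bears two hydrogens and a formal positive charge. B3LYP-D3(BJ)/def2-SVP, gas phase, for energies, geometries and harmonic frequencies alike; in this class one molecule passes through the saddle point, and both barriers count from the minimum at the reactant end of the path. The energy that vibrations keep at absolute zero, the zero-point energy, differs between starting point and saddle point: that difference is added to the electronic barrier. For this step the calculation gives 74.6 kcal/mol in electronic energy and 70.0 kcal/mol with zero-point energy: its correction is -4.6 kcal/mol. Four in five of 89 counted steps of the class show a correction from -5.6 kcal/mol to -4.2 kcal/mol, median -5.0 kcal/mol; this step's correction lies inside that range. On a further step of the class take 5.0 kcal/mol off the electronic barrier and keep a margin of 0.8 kcal/mol: that held in at least four of five counted steps. Here: 69.6 kcal/mol with the median correction, 70.0 kcal/mol by the calculation: 0.4 kcal/mol apart, inside the margin.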